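What can be read off the drawings before any energy is asked for? The azide `[N-:4]=[N+:7]=[N:1]c1ccc(Cl)cc1` carries a chlorophenyl ring on N1, with N7 in the middle and N4 at the free end. The enal `C/[CH:9]=[CH:5]/C=O` has a methyl group on C9 and the aldehyde group on C5. In the product `C[C@H:9]1[C@H:5](C=O)[N:4]=[N:7][N:1]1c1ccc(Cl)cc1` these atoms lie in one ring: N1-C9 forms and N4-C5 forms, and the reacting atoms make a ring of five atoms at the saddle point.

How high should the climb be? The forecaster reasoned that the aldehyde group would make the alkene a willing partner for the azide. It thought that the methyl group and the chloro group would each add something to the barrier. The forecaster judged that an azide would still need a considerable climb with such an alkene. For the reaction energy, it reasoned that two pi bonds would be traded for two sigma bonds, and that the lost conjugation of the aldehyde would take some of the gain back.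

Which number is meant by the barrier? A convention is needed: barriers are counted from the separated molecules; unless something else is named they are given in electronic energy, in the gas phase, at ωB97M-V/def2-TZVP//B3LYP-D3(BJ)/def2-SVP. In that convention the saddle point stands at a barrier of 18.5 kcal/mol in electronic energy above the separated molecules at ωB97M-V/def2-TZVP//B3LYP-D3(BJ)/def2-SVP in the gas phase. The blind forecast of 20.0 kcal/mol for the barrier in electronic energy above the separated molecules at ωB97M-V/def2-TZVP//B3LYP-D3(BJ)/def2-SVP in the gas phase came out 1.5 kcal/mol too high, which counts as a hit. On the energy of the whole step: the blind forecast of -29.0 kcal/mol for the reaction energy in electronic energy between the separate, relaxed molecules of the two sides at ωB97M-V/def2-TZVP//B3LYP-D3(BJ)/def2-SVP in the gas phase came out 2.5 kcal/mol too low.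

What does the kind of energy do? With vibrations included, going from electronic energy to electronic energy with zero-point energy at B3LYP-D3(BJ)/def2-SVP in the gas phase raises the barrier, counted from the separated molecules, by 1.2 kcal/mol. Next, going from electronic energy to enthalpy at B3LYP-D3(BJ)/def2-SVP in the gas phase moves the barrier, counted from the separated molecules, by 0.7 kcal/mol, which counts as about the same. The free energy is another matter: going from electronic energy to free energy (harmonic, 1 atm) at B3LYP-D3(BJ)/def2-SVP in the gas phase raises the barrier, counted from the separated molecules, by 13.7 kcal/mol. With the low modes treated differently, going from electronic energy to free energy (low modes after Grimme, 1 atm) at B3LYP-D3(BJ)/def2-SVP in the gas phase raises the barrier, counted from the separated molecules, by 14.8 kcal/mol. The standard state of a free energy for dissolved species is a fixed concentration of each species in place of a fixed gas pressure. With it the calculation arrives at a barrier of 30.3 kcal/mol in free energy (harmonic, 1 M) above the separated molecules at ωB97M-V/def2-TZVP//B3LYP-D3(BJ)/def2-SVP in the gas phase.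

What does the level do? The geometries stay the same, and on the geometries optimised at B3LYP-D3(BJ)/def2-SVP, the saddle point's and those of the minima on both sides, the barrier in electronic energy above the separated molecules in the gas phase comes to 12.1 kcal/mol at B3LYP-D3(BJ)/def2-SVP, 21.2 kcal/mol at M06-2X/def2-TZVP, 20.7 kcal/mol at ωB97X-D/def2-TZVP and 18.5 kcal/mol at ωB97M-V/def2-TZVP. Finally the medium: going from the gas phase to a conductor-like polarizable continuum model of toluene at B3LYP-D3(BJ)/def2-SVP, in electronic energy, moves the barrier, counted from the separated molecules, by 0.7 kcal/mol, which counts as about the same, whereas going from the gas phase to a conductor-like polarizable continuum model of acetonitrile at B3LYP-D3(BJ)/def2-SVP, in electronic energy, raises the barrier, counted from the separated molecules, by 1.3 kcal/mol.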